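How does this step run from its structures, and how high is its barrier?

Start with the groups that sit on the reacting atoms in the reaction as drawn: `C/[N:8]=[C:4](\c1ccc(F)cc1)[O:1][C:6](C)=O>>C[N:8]([C:4](c1ccc(F)cc1)=[O:1])[C:6](C)=O`. The step drawn here, read from left to right, is a Mumm rearrangement.

Take the left side slowly. The reactant is an isoimide, a single neutral molecule, and the product has the same atoms, so nothing enters or leaves. Four atoms react: N8, C4, O1 and C6. N8 carries a methyl group and is joined to C4 by a double bond. C4 also carries a phenyl ring with fluorine at its para position, and it holds O1 by a single bond. O1 has a second single bond, to C6. C6 is the carbonyl carbon of an acetyl group: it bears a methyl group and an unlabelled carbonyl oxygen. N8 and O1 are therefore both attached to C4, and the acetyl group sits on O1.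

Now read across the arrow. The acetyl group changes its place, from O1 to N8. O1-C6 breaks and N8-C6 forms. C4-O1 rises to a double bond, and C4-N8 drops to a single bond. The fluorinated ring, both methyl groups and the unlabelled carbonyl oxygen keep their bonds as drawn.

The product is an imide. What is new in it is the nitrogen: N8 now bears three carbon groups by single bonds, namely its methyl group, the acetyl carbon C6 and C4, and C4 has become a carbonyl carbon with O1 as its oxygen.

Gas phase, electronic energies, barriers from the reactant at its lowest located minimum; the geometries come from B3LYP-D3(BJ)/def2-SVP. From B3LYP-D3(BJ)/def2-SVP to ωB97M-V/def2-TZVP this step's barrier goes from 17.1 kcal/mol to 19.6 kcal/mol: by +2.5 kcal/mol. In its class, 96 steps computed alike, the same change comes to +1.9 kcal/mol in the median and to between +0.8 kcal/mol and +2.7 kcal/mol in eight of ten: this step lies inside that span. In eight of ten or more of these steps the class's median, added to the barrier at B3LYP-D3(BJ)/def2-SVP, gave the barrier at ωB97M-V/def2-TZVP to within 1.1 kcal/mol: on a next step of the class computed alike allow for that much. On this step itself 17.1 kcal/mol with the median added gives 19.0 kcal/mol, 0.6 kcal/mol from the 19.6 kcal/mol at ωB97M-V/def2-TZVP: within that allowance; without the median added the miss is 2.5 kcal/mol; this step is itself among the 96 steps counted.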